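`c1ccc([C:7](/[CH:5]=[CH:2]/COC[CH:3]=[CH2:1])=[CH2:9])nc1`

A pyridyl ring sits on C7, attached through the ring carbon next to the nitrogen. C7 carries a double bond to the methylene end C9 and a single bond to C5, and C5 carries a double bond to C2. C2 bears a methylene group bound to the ether oxygen, and a second methylene group joins that oxygen to C3. C3 carries a double bond to the methylene end C1. Three atoms thus separate C2 from C3. The reaction as drawn is `c1ccc([C:7](/[CH:5]=[CH:2]/COC[CH:3]=[CH2:1])=[CH2:9])nc1>>c1ccc([C:7]2=[CH:5][C@@H:2]3COC[C@@H:3]3[CH2:1][CH2:9]2)nc1`.

The step drawn here, read from left to right, is an intramolecular Diels-Alder reaction.

Two bonds form, C2-C3 and C9-C1. C5-C7 rises to a double bond, and C2-C5, C7-C9 and C3-C1 each drop to a single bond. The drawn product holds a six-membered carbon ring fused to a five-membered ring that contains the oxygen.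

The forecaster reasoned that the plain alkene would stabilise no intermediate, so it expected one stage through a single saddle point. The forecaster judged that the alkene would bring only a mild electronic bias, and it expected the tether to decide the timing. The forecaster reasoned that the short tether would pull C3 close to C2, so it expected C2-C3 to change before C9-C1. The forecaster thought that the tether and the aryl conjugation on the diene would lower the barrier, and it expected lost conjugation with the pyridyl ring to raise it, a mistaken premise, since that ring stays conjugated with a double bond, C5-C7 in the drawn product. The transition state should be central, roughly midway between reactant and product in the forming bonds.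

What follows is electronic energy at B3LYP-D3(BJ)/def2-SVP in the gas phase wherever nothing else is named, with each barrier counted from the minimum at the reactant end of the path. The bond orders are of Wiberg's kind, in the IAO basis and the charges are IAO charges. Along the path, the atoms to watch are C2, C3, C9 and C1. At 24% of the stretch of the path in which the bonds change the electronic energy at B3LYP-D3(BJ)/def2-SVP in the gas phase is 12.3 kcal/mol above the minimum at the reactant end of the path, with C2-C3 at 2.54 Å (bond order 0.11), C9-C1 at 2.41 Å (0.17).

Where does the transition state lie? The transition state lies at 42% of the stretch of the path in which the bonds change.

How high does it stand? The calculation gives a barrier of 20.6 kcal/mol in electronic energy above the minimum at the reactant end of the path at ωB97M-V/def2-TZVP//B3LYP-D3(BJ)/def2-SVP in the gas phase. The level of the geometry gives a barrier of 15.3 kcal/mol in electronic energy above the minimum at the reactant end of the path at B3LYP-D3(BJ)/def2-SVP in the gas phase. The blind forecast of 23.0 kcal/mol for the barrier in electronic energy above the minimum at the reactant end of the path at B3LYP-D3(BJ)/def2-SVP in the gas phase lies 7.7 kcal/mol over the calculated value.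

As for its place between the two ends, the blind forecast that the transition state would be central does not hold: the two forming bonds have made 32% of their change in bond order at the transition state, on average: by that measure (under 40% early, over 60% late) it is early; where it lies on the way, in per cent of the stretch, is another measure. The ring fusion at C2-C3 is cis at this saddle point.

Do the two forming bonds change together or one after the other? C2-C3 reaches half of its change at 57% of the stretch of the path in which the bonds change, and C9-C1 reaches half of its change at 48% of that stretch. The blind forecast that C2-C3 would change before C9-C1 along the path has the numbers leaning against it: they put C9-C1 ahead, though not by enough on every measure for a firm call.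

How many stages does the path have? The forecast that the path would run in one stage holds: the path runs in one stage.

Beyond the saddle point, the distances at C2-C3 and C9-C1 come up again. At 76% of the stretch of the path in which the bonds change the electronic energy at B3LYP-D3(BJ)/def2-SVP in the gas phase is 6.7 kcal/mol below the minimum at the reactant end of the path, with C2-C3 at 2.03 Å (bond order 0.73), C9-C1 at 1.75 Å (0.89).

The point at 76% of that stretch is not the path's end: its energy stands 35.4 kcal/mol above the minimum at the product end of the path. The step has a reaction energy in electronic energy between the minima at the two ends of the path at B3LYP-D3(BJ)/def2-SVP in the gas phase that comes to -42.1 kcal/mol.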